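The molecule is drawn as `CC1(C)CCC(C)(C)c2c1c[c:8]([CH3:2])[c:4](-[n:6]1[c:1]3[cH:5]cc(C(=O)O)cc3n[c:9]1[NH2:3])[cH:7]2`. At one end of the drawing stands a carboxylic acid group on a benzene ring. That ring is fused to a five-membered ring containing C1, N6, C9, an unlabelled nitrogen and an unlabelled fusion carbon, and the fused pair forms a benzimidazole. OrbMol v2 (a neural network potential) yielded energies and structures. Ring nitrogen N6 carries the sole link to the other half of the molecule, the single bond N6-C4. C4 belongs to a second benzene ring, fused in turn to a saturated six-membered ring, and each carbon of that ring attached to the aromatic ring carries a pair of methyl groups. The acid group and the saturated ring stand at the outer edges of the drawing, away from the bond N6-C4. What happens here is the passage of two joined aromatic rings through a common plane. Next to the axis, C9 bears an amino group, C1 belongs to a fused ring, C8 bears a methyl group and C7 bears a hydrogen. Going through the plane brings C9 past C7 and C1 past C8. Labels mark the atoms that carry the hydrogens at the contact points: H3 sits on the nitrogen attached to C9, H7 on C7, H2 on the carbon attached to C8, and H5 on the ring carbon attached to C1. Every bond of the drawing stays in place throughout, and start and end share one connectivity.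

How far does the twist about the axis travel along the path? How near do the named hydrogens come to one another? How much does the axis itself give way, and what does the crossing cost?

The twist about N6-C4 reads 11° at the top of the barrier, against about 85° in the starting form and about 75° in the final form. The torsion angle C9-N6-C4-C8 is -174° at the top of the barrier. The named hydrogens then give the contacts along the path. Where C9 passes C7, the nearest approach is H3···H7 at 1.97 Å. At the top of the barrier, where C1 meets C8, H5···H2 is down to 1.88 Å. The atoms around the axis complete the geometry. N6-C4 runs from 1.43 Å through 1.46 Å at the top of the barrier to 1.42 Å. The angle C1-N6-C4 is 127° in the starting form, 131° at the top of the barrier and 127° in the final form. The potential was trained to match ωB97M-V in def2-TZVPD. With the geometry in hand, the energies finish the profile. The zero is the starting form, with gas-phase electronic energy, where nothing else is named. The crossing takes a climb of 28.1 kcal/mol in electronic energy to the saddle point, and the same saddle point carries 30.8 kcal/mol as the free energy of activation at 298 K (low modes after Grimme). One initial conformer stands behind the barrier. The end lies at 0.2 kcal/mol in electronic energy against the start, which counts as level; in free energy at 298 K the end lies at 0.2 kcal/mol against the start. A second flat form, C9 beside C8, was left out.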